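Look at the reactant with me, `C=[C:6](N/[CH:8]=[CH:2]/N)[C:1](C)=O`, and set beside it the product, `C=[C:6]1N[C@@H:8]1[C@@H:2](N)[C:1](C)=O`. The forecaster thought at once of an acetyl group handed from one carbon to another. To the forecaster the cleavage of the bond to the acetyl carbon should be costly. It reasoned that this bond has no leaving group and no strong push behind it. It also argued that the small ring of the product, with its exocyclic double bond, should be costly to build. The forecaster concluded that the barrier should be high. It expected a transition state that looks like the product, with the ring-closing contact contracted and the bond to the acetyl carbon stretched a good deal.

What do the drawn structures themselves tell you? Take the changing bonds in turn. C1-C2 forms, which puts the acetyl carbon on the carbon that bears the amino group. C6-C8 forms, and the nitrogen between C6 and C8 completes a ring of three atoms. C1-C6 breaks. C8-C2, drawn double in the reactant, drops to a single bond. The reacting atoms C1, C2, C8 and C6 form a ring of four atoms at the saddle point.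

How do the distances stand in that one picture? The calculation gives 1.67 Å for C1-C2 and 1.72 Å for C6-C8 and 1.70 Å for C1-C6 at the transition state. Set two of them side by side: C6-C8 at the transition state, 1.72 Å, and C1-C6, 1.70 Å, are about the same.

Lengths are one measure, and you will want another. A word on terms: by bond order is meant the Wiberg bond order in the IAO basis, by charge the IAO charge, at B3LYP-D3(BJ)/def2-SVP on the data set's geometries. For the acetyl carbon's new bond the calculation gives a bond order of 0.75 for C1-C2 at the transition state, and for the ring closure a bond order of 0.48 for C6-C8. The bond being given up shows a bond order of 0.68 for C1-C6, and the former double bond shows a bond order of 1.06 for C8-C2.

How far has each bond come? On the acetyl carbon's two bonds: C1-C2 has made 80% of its change in bond order, and C1-C6 has made 31% of its change in bond order. On the ring closure: C6-C8 has made 49% of its change in bond order. Over the whole set: on average the three forming and breaking bonds stand at 53% of their change in bond order.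

Now you need energies, and that calls for a convention: the level is B3LYP-D3/TZVP in the gas phase and the energies are given in electronic energy, unless something else is named; a barrier is counted from the reactant as the data set optimised it on its own. The RGD1 data set gives the energies, at B3LYP-D3/TZVP; ours, on the set's geometries, are the bond orders and charges, at B3LYP-D3(BJ)/def2-SVP; the set assigned the saddle point to this reaction with a trained classifier, and it reports no path followed from it at a DFT level.

How high is the saddle point? The calculation gives a barrier in electronic energy at B3LYP-D3/TZVP in the gas phase (above the reactant as the data set optimised it on its own) that comes to 94.5 kcal/mol. Where does the product stand? The calculation gives a reaction energy in electronic energy at B3LYP-D3/TZVP in the gas phase (between the molecules of the two sides, each as the data set optimised it on its own) that comes to 28.8 kcal/mol. And the way back? For the reverse reaction the calculation gives a reverse barrier in electronic energy at B3LYP-D3/TZVP in the gas phase (above the product as the data set optimised it on its own) that comes to 65.7 kcal/mol.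

Now go through the items one at a time. On the barrier: the blind forecast of 48.0 kcal/mol for the barrier in electronic energy at B3LYP-D3/TZVP in the gas phase (above the reactant as the data set optimised it on its own) lies 46.5 kcal/mol under the calculated value. On the ring-closing distance: the blind forecast of 1.95 Å for C6-C8 at the transition state is 0.23 Å longer than the calculated value. On the breaking bond: the forecast of 2.15 Å for C1-C6 is 0.45 Å longer than the calculated value. On the position of the saddle point: the blind forecast that the transition state would be late does not hold: the saddle point is central.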